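What changes between the two molecules of this step, atom by atom, and what can I carry over to a further step of the same class?

Start with the drawing and read it group by group: `CN(C)C(=O)c1cc[c:7]([N+:5]#[C-:3])cc1>>CN(C)C(=O)c1cc[c:7]([C:3]#[N:5])cc1`.

The step drawn here, read from left to right, is a rearrangement of an isocyanide to a nitrile.

On the left stands a benzene ring with two groups para to each other. One is a dimethylamide group: its carbonyl carbon is bonded to the ring, to an oxygen and to a nitrogen that carries two methyl groups. The other group sits on the ring carbon C7 and is bonded to it through N5. That nitrogen has a triple bond to the terminal atom C3, with a formal positive charge on N5 and a formal negative charge on C3. C7 has two ring carbons as its other neighbours, and none of C7, N5 and C3 bears a hydrogen.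

On the right stands the nitrile: C7 bears a cyano group, bonded through C3, and N5 is the terminal atom, triple-bonded to C3. Neither of these two atoms carries a formal charge. The new bond on the product side is C7-C3, and the bond that is gone is C7-N5. C3 has one neighbour on the left and two on the right; N5 has two on the left and one on the right.

The comparison is of electronic energies in the gas phase; a reaction energy is the difference between the reactant and the product, each at its lowest located minimum; one set of geometries, optimised at B3LYP-D3(BJ)/def2-SVP, serves both levels. This step's reaction energy reads -19.1 kcal/mol at B3LYP-D3(BJ)/def2-SVP and -19.5 kcal/mol at ωB97M-V/def2-TZVP: a shift of -0.4 kcal/mol. For this class (192 counted steps), the median shift is -0.5 kcal/mol, with eight of ten between -0.6 kcal/mol and -0.3 kcal/mol; among those counted, this step lies inside that span. With a further step of this class in hand, the estimate of the reaction energy at ωB97M-V/def2-TZVP is the value at B3LYP-D3(BJ)/def2-SVP less 0.5 kcal/mol, allowing 0.2 kcal/mol, that span's farthest reach from its median; it is the shift's spread that the margin measures: how near either level comes to the true value is another matter. Applied to this step, the rule turns -19.1 kcal/mol into -19.6 kcal/mol (less 0.5 kcal/mol); the calculation at ωB97M-V/def2-TZVP has -19.5 kcal/mol; the difference, 0.1 kcal/mol, is inside the margin.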